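`C[C:1]1=[C:9](c2ccco2)[CH2:7][CH:8]=[CH:11][CH2:4]1>>C[c:1]1[c:9](-c2ccco2)[cH:7][cH:8][cH:11][cH:4]1.[H][H]`

`C[C:1]1=[C:9](Oc2ccccc2)[CH2:7][CH:8]=[CH:11][CH2:4]1>>C[c:1]1[c:9](Oc2ccccc2)[cH:7][cH:8][cH:11][cH:4]1.[H][H]`

Taken from left to right as drawn, the one reaction is a loss of dihydrogen from a cyclohexa-1,4-diene to an arene and so is the other.

Both members have the same ring: six carbons in the order C1, C9, C7, C8, C11, C4, with a methyl group on C1. On the left-hand side of each reaction stands one molecule, the diene, with C9-C1 and C11-C8 as its two double bonds and C7 and C4 as its two ring methylene carbons. On the right-hand side stand two molecules, the arene and dihydrogen. As drawn, the right-hand side has one new bond, H7-H4, the bond of dihydrogen. H7-C7 and C4-H4 are gone. The double bonds C9-C1 and C11-C8 and the single bonds C7-C9, C7-C8, C1-C4 and C4-C11 of the left-hand side are all drawn as arene ring bonds on the right. The one group that is changed stands on C9 on both sides: the 2-furyl member has a furan ring joined there through the carbon beside its oxygen, and the phenoxy member has an oxygen linking C9 to a phenyl ring. C9 is next to C7, which bears H7 on the left; C4, with H4, lies further off, across C1.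

Which member has the lower, that is the more negative, reaction energy is said only for differences above 1.0 kcal/mol; only the level changes; the reaction energies stay electronic and in the gas phase; structures are not part of the comparison: reactants and products are those optimised at B3LYP-D3(BJ)/def2-SVP for both levels; right-hand side less left-hand side, taken between the separate, relaxed molecules of the two sides: that is either member's reaction energy.

The reaction energies at M06-2X/def2-TZVP are 0.1 kcal/mol (the 2-furyl member) and 1.6 kcal/mol (the phenoxy member); the 2-furyl member's reaction energy is the lower of the two, by 1.5 kcal/mol.

At ωB97M-V/def2-TZVP, 1.5 kcal/mol is computed as the reaction energy of the 2-furyl member, 3.2 kcal/mol as that of the phenoxy member; the two differ by 1.7 kcal/mol, with the 2-furyl member the lower.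

The phenoxy member's reaction energy less the 2-furyl member's equals the energy of an exchange on paper, in which the phenoxy member's reaction runs forwards and the 2-furyl member's backwards.

As the level changes, the 2-furyl member's reaction energy shifts by +1.4 kcal/mol, the phenoxy member's by +1.6 kcal/mol; the difference between the two changes by 0.2 kcal/mol, from +1.5 kcal/mol to +1.7 kcal/mol.

For 107 pairs from 71 reactions of the class, 0.1 kcal/mol is the median size of a difference's change, 1.5 kcal/mol that of a reaction energy's shift; in eight pairs out of ten the change is 0.2 kcal/mol or less; a lower member is named at M06-2X/def2-TZVP in 45 pairs; at ωB97M-V/def2-TZVP that member stays lower in 43, gives way in none, and the call is too close in 2; that count includes this pair.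

On a further pair from this class, the difference at M06-2X/def2-TZVP is kept as the estimate at ωB97M-V/def2-TZVP, with 0.2 kcal/mol either way covering eight cases out of ten; the ranking is kept in 43 of 45 ranked pairs; for a single reaction energy the median shift is 1.5 kcal/mol, two times the difference's 0.1 kcal/mol or more; the counts compare one setting with the other and give no verdict on either level.

Carried over unchanged, this pair's difference would be off by 0.2 kcal/mol, within the 0.2 kcal/mol allowed; at M06-2X/def2-TZVP as at ωB97M-V/def2-TZVP, the lower reaction energy belongs to the 2-furyl member.

How often such an estimate holds was counted on some computed cases of the class; for further cases it may hold less often.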